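`CO[C@:2]12[CH:11]=[CH:1][C@H:3]([CH2:9][CH2:4]1)[C:6](C#N)=[C:7]2C#N`

A methoxy group sits on bridgehead C2 and a hydrogen on bridgehead C3 in the step as drawn, `CO[C@:2]12[CH:11]=[CH:1][C@H:3]([CH2:9][CH2:4]1)[C:6](C#N)=[C:7]2C#N>>CO[c:2]1[cH:11][cH:1][cH:3][c:6](C#N)[c:7]1C#N.[CH2:9]=[CH2:4]`. The step drawn here, read from left to right, is a retro-Diels-Alder loss of an alkene from a bicyclooctadiene to an arene. The reactant `CO[C@:2]12[CH:11]=[CH:1][C@H:3]([CH2:9][CH2:4]1)[C:6](C#N)=[C:7]2C#N` has three two-carbon bridges between C2 and C3. One bridge, C11-C1, is drawn as a double bond with a hydrogen on each carbon. A second, C6-C7, is drawn as a double bond with a cyano group on each carbon; C7 is the neighbour of C2, and C6 is the neighbour of C3. The third bridge consists of the methylene carbons C4 and C9, joined by a single bond, with C4 attached to C2 and C9 attached to C3. Two bonds break: C2-C4 at the carbon with the methoxy group and C3-C9 at the carbon with the hydrogen. C9-C4 rises to a double bond. That pair of carbons leaves as the ethene `C=C`. The other product, `CO[c:2]1[cH:11][cH:1][cH:3][c:6](C#N)[c:7]1C#N`, is a benzene ring made of C2, C11, C1, C3, C6 and C7, in which C2-C11, C2-C7, C1-C3 and C3-C6, drawn as single bonds in the reactant, are ring bonds of the arene alongside C11-C1 and C6-C7. All barriers rest on electronic energies from B3LYP-D3(BJ)/def2-SVP; each barrier stands above the reactant at its lowest located minimum; the geometries are those optimised in the gas phase, and a solvent model enters by single-point energies on them. This step's barrier is 27.2 kcal/mol in the gas phase and 25.2 kcal/mol in a conductor-like polarizable continuum model of acetonitrile, and the shift is -2.0 kcal/mol. With 158 steps of this class counted, the median shift of the barrier is -0.7 kcal/mol; eight of ten lie between -1.2 kcal/mol and -0.1 kcal/mol; this step belongs to those counted and lies below that span. When a further step of the class is taken up, the barrier in the gas phase less 0.7 kcal/mol serves as the estimate of the one in the conductor-like model of acetonitrile, the margin being 0.6 kcal/mol, the span's greatest distance from the median; such a margin leaves the continuum model's own error aside; with 0.6 kcal/mol of margin on 0.7 kcal/mol, eight cases of ten share the sign of the shift, while its size runs from -1.2 kcal/mol to -0.1 kcal/mol. On the present step 27.2 kcal/mol less 0.7 kcal/mol comes out at 26.5 kcal/mol, while the conductor-like model of acetonitrile gives 25.2 kcal/mol, so that 1.3 kcal/mol lies between the two, outside the margin; without the 0.7 kcal/mol of the rule the gap is 2.0 kcal/mol.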